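Start with the reaction as drawn: `C[C:5](=O)[O:1]/[CH:9]=[N:3]/c1ccc(Cl)cc1>>C[C:5](=O)[N:3](c1ccc(Cl)cc1)[CH:9]=[O:1]`. What sits on the reacting atoms? C5 carries a methyl group and a doubly bonded oxygen, and it is tied to O1. O1 is joined to C9, which bears one hydrogen and a double bond to N3. N3 carries a benzene ring with chlorine at its para position.

What has to change? N3-C5 forms and O1-C5 breaks, so the acetyl group passes from O1 to N3. C9-N3 drops to a single bond, and C9-O1 rises to a double bond.

The step drawn here, read from left to right, is a Mumm rearrangement.

What would you forecast from the structures alone? The forecaster reasoned that the product would share the nitrogen lone pair with two carbonyl groups, and that this would make the step run downhill. It expected the chlorinated ring to compete for that lone pair and to dampen the gain. For the climb, the forecaster judged that nitrogen would have to bend toward C5 with poor orbital alignment. It reasoned that nothing in the gas phase would stabilise the charge separation on the way up. The forecaster expected the ring and the chlorine to make the nitrogen a weaker nucleophile and so to raise the barrier.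

So how high is the climb? Barriers are counted from the reactant at its lowest located minimum; unless something else is named they are given in electronic energy, in the gas phase, at ωB97M-V/def2-TZVP//B3LYP-D3(BJ)/def2-SVP. The calculation arrives at a 25.0 kcal/mol barrier in electronic energy above the reactant at its lowest located minimum at ωB97M-V/def2-TZVP//B3LYP-D3(BJ)/def2-SVP in the gas phase. The blind forecast of 32.0 kcal/mol for the barrier in electronic energy above the reactant at its lowest located minimum at ωB97M-V/def2-TZVP//B3LYP-D3(BJ)/def2-SVP in the gas phase came out 7.0 kcal/mol too high.

Where do you start counting? You have a second starting point, and from it you get a 20.5 kcal/mol barrier in electronic energy above the minimum at the reactant end of the path at ωB97M-V/def2-TZVP//B3LYP-D3(BJ)/def2-SVP in the gas phase.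

Now keep the structures and change the method. On the geometries optimised at B3LYP-D3(BJ)/def2-SVP, the saddle point's and those of the minima on both sides, the barrier in electronic energy above the reactant at its lowest located minimum in the gas phase comes to 22.6 kcal/mol at B3LYP-D3(BJ)/def2-SVP, 24.5 kcal/mol at B3LYP/6-31G(d), 22.2 kcal/mol at B3LYP-D3(BJ)/def2-TZVP, 22.7 kcal/mol at PBE0-D3(BJ)/def2-TZVP and 25.0 kcal/mol at ωB97M-V/def2-TZVP. Take each shift in turn. Set against B3LYP-D3(BJ)/def2-SVP, B3LYP/6-31G(d)//B3LYP-D3(BJ)/def2-SVP raises the barrier, counted from the reactant at its lowest located minimum, by 1.9 kcal/mol, both in electronic energy in the gas phase. Next, set against B3LYP-D3(BJ)/def2-SVP, B3LYP-D3(BJ)/def2-TZVP//B3LYP-D3(BJ)/def2-SVP moves the barrier, counted from the reactant at its lowest located minimum, by 0.4 kcal/mol, which counts as about the same, both in electronic energy in the gas phase. And set against B3LYP-D3(BJ)/def2-SVP, PBE0-D3(BJ)/def2-TZVP//B3LYP-D3(BJ)/def2-SVP moves the barrier, counted from the reactant at its lowest located minimum, by 0.1 kcal/mol, which counts as about the same, both in electronic energy in the gas phase.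

What does a surrounding continuum do? Going from the gas phase to a conductor-like polarizable continuum model of toluene at B3LYP-D3(BJ)/def2-SVP, in electronic energy, moves the barrier, counted from the reactant at its lowest located minimum, by 0.2 kcal/mol, which counts as about the same. With the other model, going from the gas phase to the SMD (solvation model based on density) continuum model of toluene at B3LYP-D3(BJ)/def2-SVP, in electronic energy, lowers the barrier, counted from the reactant at its lowest located minimum, by 1.4 kcal/mol. Going from the gas phase to a conductor-like polarizable continuum model of acetonitrile at B3LYP-D3(BJ)/def2-SVP, in electronic energy, moves the barrier, counted from the reactant at its lowest located minimum, by 0.4 kcal/mol, which counts as about the same. Finally, going from the gas phase to the SMD (solvation model based on density) continuum model of acetonitrile at B3LYP-D3(BJ)/def2-SVP, in electronic energy, lowers the barrier, counted from the reactant at its lowest located minimum, by 1.2 kcal/mol.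

Where does the step lead? The step ends on a -14.7 kcal/mol reaction energy in electronic energy between the minima at the two ends of the path at ωB97M-V/def2-TZVP//B3LYP-D3(BJ)/def2-SVP in the gas phase. Next comes a -16.0 kcal/mol reaction energy in electronic energy between the minima at the two ends of the path at B3LYP-D3(BJ)/def2-SVP in the gas phase. The calculation adds a -11.6 kcal/mol reaction energy in electronic energy between the separate, relaxed molecules of the two sides at ωB97M-V/def2-TZVP//B3LYP-D3(BJ)/def2-SVP in the gas phase. The blind forecast of -14.0 kcal/mol for the reaction energy in electronic energy between the separate, relaxed molecules of the two sides at ωB97M-V/def2-TZVP//B3LYP-D3(BJ)/def2-SVP in the gas phase came out 2.4 kcal/mol too low.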